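How far along its path does the saddle point of the step below lie, and where does that place the step among the steps of its class? The groups at the reacting atoms can be read off the reaction as drawn, `O=[N+]([O-])c1cccc([N:3]=[N+:7]=[N-:9])c1.C[C:2]#[C:4]Br>>C[c:2]1[n:3](-c2cccc([N+](=O)[O-])c2)[n:7][n:9][c:4]1Br`. On the alkyne, C2 carries a methyl group and C4 carries a bromine atom, so the two ends of the triple bond bear different groups. On the azide, N3 carries a benzene ring, and that ring bears a nitro group meta to N3. N7 is the central nitrogen of the azide chain and N9 its terminal nitrogen, and neither of these two carries a substituent. No hydrogen sits on any of the reacting atoms. As drawn, from left to right, this step is a 1,3-dipolar cycloaddition of an azide to an alkyne.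

The two reactants are the aryl azide `[N-:9]=[N+:7]=[N:3]c1cccc([N+](=O)[O-])c1`, a chain of three nitrogen atoms on a benzene ring, and the bromoalkyne `C[C:2]#[C:4]Br`, a chain of three carbon atoms that ends in bromine. Two bonds form in this step, and both join the azide to the alkyne. N3-C2 forms between the nitrogen that holds the aryl group and the carbon that holds the methyl group. N9-C4 forms between the terminal nitrogen and the carbon that holds the bromine. No bond breaks in this step as drawn. Three bonds change in order: C2-C4 drops from the triple bond of the alkyne to an aromatic ring bond, and N3-N7 and N7-N9 each drop from a double bond of the azide chain to an aromatic ring bond. The product `C[c:2]1[c:4](Br)[n:9][n:7][n:3]1-c1cccc([N+](=O)[O-])c1` is a triazole, a five-membered ring of three nitrogen atoms in a row and two carbon atoms. In it the atoms N3, N7, N9, C4 and C2 are linked in that order, and C2 closes back onto N3. The methyl group stands on C2, next to N3, which keeps the nitrophenyl group. The bromine stands on C4, next to N9. As drawn, the azide chain holds a formal plus charge on N7 and a formal minus charge on N9. In the product these two charges are gone, and the formal charges of the nitro group remain.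

How far a bond has come means the share that it has made of its change in Wiberg bond order between the path's two ends; energies are electronic, at B3LYP-D3(BJ)/def2-SVP, in the gas phase, counted from the complex of the two partners. The barrier comes to 22.6 kcal/mol, the reaction energy to -65.3 kcal/mol. The saddle point in numbers: N3-C2 2.31 Å (bond order 0.22) and N9-C4 2.13 Å (bond order 0.31). At the saddle point the two forming bonds have come 21% of their way on the mean; its class, 145 steps computed alike, has a median of 22%, with eight of ten from 21% to 24%: this step lies at the lower edge of that span, within a point of its end. Up to a reaction energy of -66.6 kcal/mol, their median, these steps make up the more downhill half, with saddle points at a median of 21%; the other half at 22%: within a point of each other: in this class the two halves do not part; this step is of the less downhill half. From class to class: of the 87 classes computed alike, the third whose median reaction energies are the most downhill (-107.9 kcal/mol to -31.5 kcal/mol) has its classes' saddle points at a median of 27%, the middle third 39%, the third at the uphill end (-9.5 kcal/mol to +39.7 kcal/mol) 51%; this step's class, at -66.6 kcal/mol, is of the first third; for related steps textbooks know this direction, the more downhill the earlier the saddle point, as the Hammond postulate. A next step of this step's class has 2 points to allow for around the class's median: eight of ten or more of its steps keep within that.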